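Question: for the reaction `[H]/[N:6]=[NH+:9]\[CH-:7]C.C[CH2:4]O>>C[CH:7]([NH:9][NH2:6])[CH:4](C)O`, follow the bond changes along the path and state where the transition state lies and how high the barrier is.

The reacting atoms form a ring of five: H4, C4, C7, N9 and N6. Three of these come from `[H]/[N:6]=[NH+:9]\[CH-:7]C`, namely the carbon C7 with its formal negative charge, the central nitrogen N9 with its formal positive charge, and the terminal nitrogen N6. The other two come from `C[CH2:4]O`: the carbon C4, which carries the hydroxyl group, and one of its hydrogens, H4. The product is `C[CH:7]([NH:9][NH2:6])[CH:4](C)O`. Reading the drawn structures against each other gives the list of changes. C4-C7 forms and joins the two carbon skeletons. N6-H4 forms and puts the hydrogen on the terminal nitrogen. C4-H4 breaks. Two molecules thus become one open-chain molecule, and the ring exists only while the atoms pass through it.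

What remains open? Where on the path does the transition state lie? Which bond changes have come further there? Does the path pause at an intermediate? How high is the barrier?

Two conventions come in here. On the bonds, bond orders are Wiberg bond orders in the IAO basis. On the energies, the level is B3LYP-D3(BJ)/def2-SVP in the gas phase and the energies are given in electronic energy, unless something else is named; a barrier is counted from the complex of the two partners.

The walk starts at the reactant end, where the thing to look at is how the hydrogen H4 stands between C4 and N6 and how distant the two carbons are. The calculation gives the following situation there: 2% into the stretch of the path in which the bonds change, the electronic energy at B3LYP-D3(BJ)/def2-SVP in the gas phase stands at 28.6 kcal/mol above the complex of the two partners; C4-C7 is 2.63 Å long (bond order 0.04), N6-H4 is 1.82 Å long (0.07), C4-H4 is 1.10 Å long (0.87).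

Next comes the top of the profile. According to the calculation, the transition state lies at 26% of the stretch of the path in which the bonds change, and judged by how far the bond changes have come, the transition state is central. Which of the three changes has come how far at that place? For the new bond to nitrogen, N6-H4 is further along than C4-C7 at the transition state. For the bond that gives up the hydrogen, at the transition state, C4-H4 is further along than C4-C7. As to a possible resting place on the way, the calculation finds that the path runs in one stage.

The height of the top is the next question. The calculation gives a 49.2 kcal/mol barrier in electronic energy above the complex of the two partners at B3LYP-D3(BJ)/def2-SVP in the gas phase. With the energy taken again on the same geometries, it gives a 47.0 kcal/mol barrier in electronic energy above the complex of the two partners at ωB97M-V/def2-TZVP//B3LYP-D3(BJ)/def2-SVP in the gas phase.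

What is left is the product end of the stretch, where the carbon-carbon distance and the place of H4 are the things to read. There the calculation finds that 98% into the stretch of the path in which the bonds change, the electronic energy at B3LYP-D3(BJ)/def2-SVP in the gas phase stands at 10.1 kcal/mol above the complex of the two partners; C4-C7 is 1.91 Å long (bond order 0.82), N6-H4 is 1.03 Å long (0.91), C4-H4 is 2.25 Å long (0.01).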